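`CCO[C@H:7]([O:2][CH:3]=[CH2:9])[CH:1]=[CH2:4]>>CCO/[CH:7]=[CH:1]/[CH2:4][CH2:9][CH:3]=[O:2]`

`c1cc([C@@H:7]([O:2][CH:3]=[CH2:9])[CH:1]=[CH2:4])ccn1>>c1cc(/[CH:7]=[CH:1]/[CH2:4][CH2:9][CH:3]=[O:2])ccn1`

The pair shown is made of two reactions of a single class: from left to right as drawn, a Claisen-type [3,3]-sigmatropic rearrangement of an allyl vinyl or allyl aryl ether, sulfide or amine each time.

The single change between the two structures is the group on C7: an ethoxy group in the ethoxy member, a 4-pyridyl group in the 4-pyridyl member. The left-hand side of each reaction is one molecule in which C7 carries one hydrogen, the changed group, O2 and C1. O2 links C7 to C3, C3 is double-bonded to the methylene end C9, and C1 is double-bonded to the methylene end C4. The right-hand side is again one molecule, with the chain C7, C1, C4, C9, C3, O2 ending in an aldehyde group. In both members, C9-C4 forms and O2-C7 breaks. C3-O2 rises to a double bond, and C7-C1 rises to a double bond. C9-C3 drops to a single bond, and C1-C4 drops to a single bond. On each side the changed group stands directly on C7, an atom whose bonds change. C7 is a saturated carbon on the left-hand side and one end of a double bond on the right-hand side. The ethoxy group is attached through its oxygen, the 4-pyridyl group through the ring carbon opposite the ring nitrogen.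

The four numbers rest on the structures optimised at B3LYP-D3(BJ)/def2-SVP, on which the harmonic frequencies are computed at the same level; neither the level nor the medium changes: each number is a reaction energy at B3LYP-D3(BJ)/def2-SVP in the gas phase; a reaction energy is, for both members, the difference between the reactant and the product, each at its lowest located minimum, left-hand side subtracted from right-hand side; lower means more negative or less positive, and a lower member is named only where the two differ by more than 1.0 kcal/mol; free energy is meant at 298.15 K, with each molecule as an ideal gas at 1 atm.

The ethoxy member has a reaction energy of -18.4 kcal/mol in electronic energy, the 4-pyridyl member one of -21.1 kcal/mol; the two differ by 2.7 kcal/mol, with the 4-pyridyl member the lower.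

Taken in free energy, the reaction energy is -18.5 kcal/mol in the ethoxy member's case and -22.3 kcal/mol in the 4-pyridyl member's, so that the 4-pyridyl member lies 3.8 kcal/mol lower.

Subtracting the ethoxy member's reaction energy from the 4-pyridyl member's gives the energy of a formal exchange: the 4-pyridyl member's reaction forwards, the ethoxy member's backwards.

On going from electronic energy to free energy the reaction energy of the ethoxy member shifts by -0.1 kcal/mol, the one of the 4-pyridyl member by -1.2 kcal/mol; the difference reads -2.7 kcal/mol in electronic energy and -3.8 kcal/mol in free energy and so changes by 1.1 kcal/mol.

The count for this class covers 1,477 pairs built from 1,515 reactions: this change of the kind of energy shifts a reaction energy by 0.7 kcal/mol and the difference within a pair by 0.6 kcal/mol, median sizes; in eight pairs out of ten the difference changes by at most 1.2 kcal/mol; for the 1,083 pairs that can be ranked in electronic energy, the ranking in free energy is the same in 939, reversed in none and too close to call in 144; this pair is part of that count.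

Looking ahead to the next pair of this class, take the difference in free energy to be its value in electronic energy: within 1.2 kcal/mol of that value eight times out of ten; the lower member stays the lower in 939 of 1,083 pairs that can be ranked; single reaction energies are shifted more, but less than twice as much: 0.7 kcal/mol against 0.6 kcal/mol in the median; agreement between the two settings is counted; the accuracy of the harmonic treatment is a separate matter.

For this pair the rule is off by 1.1 kcal/mol, a miss within the 1.2 kcal/mol that covers eight pairs in ten; the ranking is the same both times: the 4-pyridyl member lies lower in electronic energy and in free energy.

How often such an estimate holds was counted on some computed cases of the class; for further cases it may hold less often.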